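`O=[C:8]1[CH:3]=[C:9](C(F)(F)F)[C@H:4]1c1ccco1`

Look at the ring first, carbon by carbon. C8 carries the carbonyl oxygen, and its neighbours in the four-membered ring are C3 and C4. C3 has one hydrogen and a double bond to C9, and C9 carries the trifluoromethyl group. C4 closes the ring and carries one hydrogen and a furyl group.

Here is the step as drawn: `O=[C:8]1[CH:3]=[C:9](C(F)(F)F)[C@H:4]1c1ccco1>>O=[C:8]=[CH:3]/[C:9](C(F)(F)F)=[CH:4]/c1ccco1`.

The step drawn here, read from left to right, is an electrocyclic ring opening of a cyclobutenone to a vinylketene.

What has to change? C8-C4 breaks, C8-C3 rises to a double bond, C9-C4 rises to a double bond, and C3-C9 drops to a single bond.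

What would you forecast from that? The forecaster reasoned that opening the four-membered ring should drive the step, and that making the ketene should oppose it. The forecaster expected the furyl group to rotate outward and to lower the transition state somewhat. The forecaster reasoned that ketene formation should roughly cancel the gain from opening the ring, and that conjugation should leave the step slightly uphill.

So how high is the climb? First fix the convention: what follows is electronic energy at ωB97M-V/def2-TZVP on geometries from B3LYP-D3(BJ)/def2-SVP in the gas phase wherever nothing else is named, with each barrier counted from the minimum at the reactant end of the path. The calculation places the saddle point at a 24.0 kcal/mol barrier in electronic energy above the minimum at the reactant end of the path at ωB97M-V/def2-TZVP//B3LYP-D3(BJ)/def2-SVP in the gas phase. The blind forecast of 28.0 kcal/mol for the barrier in electronic energy above the minimum at the reactant end of the path at ωB97M-V/def2-TZVP//B3LYP-D3(BJ)/def2-SVP in the gas phase came out 4.0 kcal/mol too high.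

Is that the only number you could quote for this saddle point? Next in line comes a 22.3 kcal/mol barrier in electronic energy with zero-point energy above the minimum at the reactant end of the path at ωB97M-V/def2-TZVP//B3LYP-D3(BJ)/def2-SVP in the gas phase. The enthalpy of activation is the heat content that the molecule must take on to pass from the reactant minimum to the saddle point. Here you find a 22.3 kcal/mol barrier in enthalpy above the minimum at the reactant end of the path at ωB97M-V/def2-TZVP//B3LYP-D3(BJ)/def2-SVP in the gas phase. Free energy then offers a 22.6 kcal/mol barrier in free energy (harmonic, 1 atm) above the minimum at the reactant end of the path at ωB97M-V/def2-TZVP//B3LYP-D3(BJ)/def2-SVP in the gas phase. Treating the low modes differently yields a 22.4 kcal/mol barrier in free energy (low modes after Grimme, 1 atm) above the minimum at the reactant end of the path at ωB97M-V/def2-TZVP//B3LYP-D3(BJ)/def2-SVP in the gas phase. Change the standard state, and the harmonic entry becomes a 22.6 kcal/mol barrier in free energy (harmonic, 1 M) above the minimum at the reactant end of the path at ωB97M-V/def2-TZVP//B3LYP-D3(BJ)/def2-SVP in the gas phase. The entry with the treated low modes becomes a 22.4 kcal/mol barrier in free energy (low modes after Grimme, 1 M) above the minimum at the reactant end of the path at ωB97M-V/def2-TZVP//B3LYP-D3(BJ)/def2-SVP in the gas phase.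

What about other levels on the same geometries? On the geometries optimised at B3LYP-D3(BJ)/def2-SVP, the saddle point's and those of the minima on both sides, the barrier in electronic energy above the minimum at the reactant end of the path in the gas phase comes to 18.9 kcal/mol at B3LYP-D3(BJ)/def2-SVP, 19.3 kcal/mol at B3LYP/6-31G(d), 23.2 kcal/mol at M06-2X/6-31G(d) and 24.0 kcal/mol at ωB97M-V/def2-TZVP.

And measured against the geometry's own level? Going from B3LYP-D3(BJ)/def2-SVP to B3LYP/6-31G(d)//B3LYP-D3(BJ)/def2-SVP, in electronic energy in the gas phase, moves the barrier, counted from the minimum at the reactant end of the path, by 0.4 kcal/mol, which counts as about the same. Now a second comparison: going from B3LYP-D3(BJ)/def2-SVP to M06-2X/6-31G(d)//B3LYP-D3(BJ)/def2-SVP, in electronic energy in the gas phase, raises the barrier, counted from the minimum at the reactant end of the path, by 4.3 kcal/mol.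

What does a continuum around the molecule do? Going from the gas phase to a conductor-like polarizable continuum model of toluene at B3LYP-D3(BJ)/def2-SVP, in electronic energy, moves the barrier, counted from the minimum at the reactant end of the path, by 0.6 kcal/mol, which counts as about the same. Staying with that solvent, going from the gas phase to the SMD (solvation model based on density) continuum model of toluene at B3LYP-D3(BJ)/def2-SVP, in electronic energy, raises the barrier, counted from the minimum at the reactant end of the path, by 1.1 kcal/mol. Finally, going from the gas phase to the SMD (solvation model based on density) continuum model of acetonitrile at B3LYP-D3(BJ)/def2-SVP, in electronic energy, raises the barrier, counted from the minimum at the reactant end of the path, by 1.5 kcal/mol.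

Where does the step lead? The opening has a reaction energy of -7.4 kcal/mol in electronic energy between the minima at the two ends of the path at B3LYP-D3(BJ)/def2-SVP in the gas phase. It also has a reaction energy of -2.4 kcal/mol in electronic energy between the minima at the two ends of the path at ωB97M-V/def2-TZVP//B3LYP-D3(BJ)/def2-SVP in the gas phase. The blind forecast of 2.0 kcal/mol for the reaction energy in electronic energy between the minima at the two ends of the path at ωB97M-V/def2-TZVP//B3LYP-D3(BJ)/def2-SVP in the gas phase came out 4.4 kcal/mol too high.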